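How far along its path does the saddle point of `C[N-:6][N+:5]#[C:2]c1ccc([N+](=O)[O-])cc1.[CH2:1]=[O:7]>>C[N:6]1[N:5]=[C:2](c2ccc([N+](=O)[O-])cc2)[O:7][CH2:1]1` lie, and does this step go with its class?

Two bonds have to be made, C2-O7 and N6-C1, and neither exists in the reactants. As drawn, no bond breaks outright. Two bonds lose order instead: C2-N5, a triple bond in the reactant, drops to a double bond, and O7-C1 drops to a single bond. N6-N5 is drawn as a single bond on both sides of the arrow.

As drawn, from left to right, this step is a 1,3-dipolar cycloaddition of a nitrile imine to a carbonyl group.

Let us take the molecules one at a time, and keep your eye on the labels. One partner is `C[N-:6][N+:5]#[C:2]c1ccc([N+](=O)[O-])cc1`. Read it as a chain of three reacting atoms, C2, N5 and N6. N6 carries a formal negative charge and a methyl group. N5, in the middle, carries a formal positive charge and has no substituent of its own. C2, at the other end of the chain, bears a benzene ring, and that ring has a nitro group in the para position to C2.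

The other partner is `[CH2:1]=[O:7]`. Its C1 is a methylene end with two hydrogens and nothing else on it, and O7 is bonded to C1 alone. No substituent sits on either reacting atom of this molecule.

Now put the two side by side. O7 has to reach C2, the carbon that bears the aryl ring, and C1 has to reach N6, the nitrogen that bears the methyl group. At the saddle point, the reacting atoms form a ring of five atoms.

The product is `C[N:6]1[N:5]=[C:2](c2ccc([N+](=O)[O-])cc2)[O:7][CH2:1]1`. Walk around its ring and you meet N6, N5, C2, O7 and C1, and then N6 again. The methyl group stays on N6 and the aryl ring stays on C2. C1 is now a methylene group between O7 and N6. N5 has no substituent here either, and it is joined to C2 by the double bond. The formal charges on N5 and N6 are gone, and the only ones left in the drawing belong to the nitro group.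

The path runs from the saddle point down to both ends, the two partners on one side and this product on the other.

At B3LYP-D3(BJ)/def2-SVP in the gas phase: electronic energies, counted from the complex of the two partners; a bond's progress is the share made of its change in Wiberg bond order between the path's two ends. 5.5 kcal/mol is the barrier, -50.8 kcal/mol the reaction energy. The saddle point in numbers: C2-O7 2.21 Å (bond order 0.19) and N6-C1 2.11 Å (bond order 0.33). The 54 steps of its class, computed alike, have a median of 26% for how far the two forming bonds have come at the saddle point, and eight of ten lie between 25% and 29%; here it is 24% on the mean: this step lies at the lower edge of that span, within a point of its end. Up to a reaction energy of -42.9 kcal/mol, their median, these steps make up the more downhill half, with saddle points at a median of 26%; the other half at 27%: within a point of each other: in this class the two halves do not part; this step is of the more downhill half. Three classes computed alike, in the order of their median reaction energies, each with that median and with the median of how far the bonds have come at its saddle points: this step's class, 54 steps: -42.9 kcal/mol, 26%; a 1,3-dipolar cycloaddition of a sulfine (a thiocarbonyl oxide) to an alkene, 450 steps: -32.0 kcal/mol, 37%; an uncatalysed transfer of two hydrogens from an alcohol to a carbonyl group, 93 steps: +5.8 kcal/mol, 51%. On a next step of this step's class allow for 3 points to either side of the class's median: eight of ten or more of its steps lie within that. At the more reliable ωB97M-V/def2-TZVP the median reaction energy for the 1,3-dipolar cycloaddition of a sulfine to an alkene would be about -28 kcal/mol in place of -32.0 kcal/mol.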